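`O=[C:1]=[O:9].N#[C:2][CH:6]=O`

What do I add to the barrier of this step, and what margin do I keep on a further step of its class?

Start with the ring of four reacting atoms at the saddle point, C1, C2, C6 and O9, in this step: `O=[C:1]=[O:9].N#[C:2][CH:6]=O>>N#[C:2][C:1](=O)[O:9][CH:6]=O`. In this step, as in every member of its class, a carbon-carbon bond forms, a carbon-oxygen bond forms, a carbon-carbon bond breaks and a carbon-oxygen double bond becomes a single bond; the members are steps that start from two molecules, all from a public data set and recomputed here. The class takes in which changing bonds share an atom and leaves out all else in a structure; in size the members go up to 10 non-hydrogen atoms.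

Take the two molecules in turn. One is carbon dioxide, `O=[C:1]=[O:9]`, with C1 at its centre, doubly bonded to O9 and to a further oxygen. The other is formyl cyanide, `N#[C:2][CH:6]=O`: C2 is the carbon of the cyano group, triply bonded to nitrogen, and C6 is the formyl carbon, which carries a hydrogen and a doubly bonded oxygen. C6-C2 is the single bond between these two carbons, and it is the bond that breaks. C2 takes up C1 in its place: the new bond C1-C2 joins the cyano carbon to the carbon of carbon dioxide. C6 takes up O9: the new bond C6-O9 joins the formyl carbon to an oxygen of carbon dioxide. C1-O9 drops to a single bond. The product, `N#[C:2][C:1](=O)[O:9][CH:6]=O`, is an anhydride: O9 now bridges C1 and C6, C1 bears the cyano group and its remaining doubly bonded oxygen, and C6 bears its hydrogen and its doubly bonded oxygen.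

In this class two molecules meet at the saddle point; its barriers here are measured from the separated molecules, at B3LYP-D3(BJ)/def2-SVP, on that level's own geometries and harmonic frequencies, each gas ideal at 1 atm, 298.15 K. The Gibbs free energy of activation is the electronic barrier plus the changes in zero-point energy and thermal enthalpy, plus the entropy term, which is minus the temperature times the change in entropy. This step's barrier: 57.0 kcal/mol in electronic energy, 66.6 kcal/mol in free energy; the correction is +9.6 kcal/mol. By itself the entropy term is +10.4 kcal/mol: two molecules that moved freely are one unit at the saddle point, and that motion is now vibration. Counted over 72 of the class's steps, the correction has a median of +13.2 kcal/mol; the middle four fifths reach from +11.1 kcal/mol to +15.2 kcal/mol; the step told here lies under that range. On a further step of the class add 13.2 kcal/mol to the electronic barrier and keep a margin of 2.1 kcal/mol: that held in at least four of five counted steps. This step's own sum, 70.2 kcal/mol, misses the computed 66.6 kcal/mol by 3.6 kcal/mol: outside the margin.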